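What can be read off the drawn structures? In `C=CC[N:3]=[O:7]` the nitrogen N3 is double-bonded to the oxygen O7 and carries an allyl group through a methylene carbon; the alkene sits one carbon further out and takes no part. The partner is ammonia, `[NH3:1]`. In the product `C=CC[N:3]([OH:7])[NH2:1]` N3 bears the amino nitrogen N1 and a hydroxyl group. So N3-N1 forms, O7-H1 forms, N1-H1 breaks, and N3-O7 drops to a single bond. The four reacting atoms N1, H1, O7 and N3 make a ring of four at the saddle point.

What would one expect without any number? The forecaster reasoned that N3 offers a low-lying empty orbital, so that attack by N1 should be easy in itself. It reasoned that negative charge would gather on O7 as N1 binds, and that this charge would then pull H1 over. The nitrogen-nitrogen bond was therefore expected to be largely made at the saddle point, with H1 still closer to N1 than to O7. The forecaster thought the allyl group would matter little. The forecaster judged that a four-membered ring with an awkwardly bridging hydrogen should be costly, and that the lack of a second ammonia as relay should keep the cost up.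

Whose numbers come next has to be known.

Bond orders (Wiberg, IAO basis) and IAO charges are ours, at B3LYP-D3(BJ)/def2-SVP on the geometries of the RGD1 data set. The saddle point and the energies are that set's own: electronic energies at B3LYP-D3/TZVP in the gas phase, each side as the set optimised it, each molecule on its own. The set assigned the saddle point to this reaction with a trained classifier, and it reports no path followed from it at a DFT level.

How long are the three bonds in the ring? The calculation gives N3-N1 at 1.55 Å and O7-H1 at 1.48 Å and N1-H1 at 1.14 Å at the transition state. On the nitrogen-nitrogen distance: the forecast of 1.62 Å for N3-N1 is 0.07 Å longer than the calculated value and counts as a hit. On the oxygen-hydrogen distance: the forecast of 1.30 Å for O7-H1 is 0.18 Å shorter than the calculated value.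

Lengths alone do not tell how far each bond has changed. On the shares: N3-N1 stands at 86% of its change in bond order, and O7-H1 stands at 33% of its change in bond order. On these two bonds: the blind forecast that N3-N1 would be further along than O7-H1 at the transition state holds: at the transition state, O7-H1 is less advanced than N3-N1. The breaking bond is the remaining question: N1-H1 stands at 35% of its change in bond order at the transition state. Where does the charge sit? The calculation puts O7 with a charge of -0.62 e and H1 with a charge of 0.29 e. On the saddle point as a whole: this is a central transition state.

How high is the climb? The calculation gives a 42.2 kcal/mol barrier above the separate reactants. On this height: the blind forecast of 31.0 kcal/mol for the barrier lies 11.2 kcal/mol under the calculated value. How do the two sides compare? The calculation gives a reaction energy that comes to -5.2 kcal/mol. For the way back it gives a 47.5 kcal/mol reverse barrier above the product.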